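The bonds to be made and broken in `O=[C:4]([N:9]=[N+:5]=[N-:3])[c:6]1ccccc1C(F)F>>[N:3]#[N:5].O=[C:4]=[N:9][c:6]1ccccc1C(F)F` are these: C6-N9 forms, C6-C4 breaks and N9-N5 breaks. One bond forms and two break. Two other bonds change in order: C4-N9 rises to a double bond and N5-N3 rises to a triple bond.

What does the reactant hold at these atoms? C4 is the carbonyl carbon, with a double bond to oxygen and single bonds to the ring carbon C6 and to N9. N9 opens the azide chain: it has a double bond to N5, and N5 has a double bond to N3. As drawn, N5 bears a positive formal charge and N3 a negative one. The difluoromethyl group stands on the ring carbon next to C6, and none of its bonds changes in this step.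

Where does C6 end up? On N9. The ring carbon parts from C4 and takes up the nitrogen, and the benzene ring with its difluoromethyl group passes as a whole from carbon to nitrogen.

What becomes of C4 and N9? N9 swaps N5 for C6 as a neighbour and holds three bonds at both ends of the step, and C4 holds four at both ends. The product `O=[C:4]=[N:9][c:6]1ccccc1C(F)F` is an isocyanate, with C4 doubly bonded to both oxygen and N9.

What leaves? N5 and N3 depart as dinitrogen, `N#N`, a neutral molecule that carries neither formal charge of the reactant. All five changes belong to one step, with one saddle point. How high does that saddle point stand?

Each number in a solvent rests on single points at the gas-phase geometries, in electronic energy at B3LYP-D3(BJ)/def2-SVP, and is set against the gas phase; the barrier is counted from the minimum at the reactant end of the path; up to 0.5 kcal/mol counts as about the same.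

For this step the calculation gives a barrier of 37.3 kcal/mol in the gas phase.

The conductor-like model lowers the barrier by 2.2 kcal/mol in acetonitrile and lowers it by 1.2 kcal/mol in toluene.

SMD lowers the barrier by 1.6 kcal/mol in acetonitrile and lowers it by 0.5 kcal/mol in toluene: the second counts as about the same as in the gas phase.

Between the conductor-like model and SMD the barrier differs most for toluene: by 0.7 kcal/mol, SMD's being the higher.

The charges are IAO charges.

The labelled atoms as drawn are C4, C6, N3, N5 and N9, that is the carbonyl carbon, the ring carbon and the three nitrogens of the azide chain, and at them C6-N9 forms, C6-C4 breaks, N9-N5 breaks, C4-N9 rises to a double bond and N5-N3 rises to a triple bond.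

The labelled atoms bear 0.36 e less charge, whatever its sign, at the transition state than at the reactant end of the path.

Of every 100 steps computed alike whose labelled atoms bear over 0.10 e less charge, signs aside, at the transition state, acetonitrile in the conductor-like model lowers the barrier in 31, leaves it about the same in 37 and raises it in 32: this step is one of the 31 with the lower barrier; in SMD acetonitrile lowers this step's barrier. This step's gas-phase barrier is better taken from ωB97M-V/def2-TZVP, which on the same geometries gives 28.8 kcal/mol.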